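`Cn1cc[n:9]c1.C1C[CH:3]([Cl:2])C1`

Question: how high is the barrier of this step, and on which choices does the number depend?

Answer: N9-C3 forms and C3-Cl2 breaks in `Cn1cc[n:9]c1.C1C[CH:3]([Cl:2])C1>>Cn1cc[n+:9]([CH:3]2CCC2)c1.[Cl-:2]`. One partner is a five-membered ring with two nitrogens, one of them carrying a methyl group; the other is a four-membered carbon ring bearing a chlorine. N9 is the ring nitrogen without the methyl group, and C3 is the ring carbon that holds Cl2. In the product N9 carries a positive formal charge, C3 stays in its ring, and Cl2 stands alone with a negative charge.

As drawn, from left to right, this step is a Menshutkin-type alkylation of an azine or azole at nitrogen by an alkyl halide.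

How high is the saddle point between these two ends? What happens to that height when the kind of energy changes, and what happens when the level of theory changes?

A convention comes first: what follows is electronic energy at ωB97M-V/def2-TZVP on geometries from B3LYP-D3(BJ)/ma-def2-SVP (with p functions on hydrogen) in a conductor-like polarizable continuum model of acetonitrile, with each barrier counted from the separated molecules, wherever nothing else is named; the geometries were optimised in that medium too. The calculation places the saddle point at a 24.2 kcal/mol barrier above the separated molecules, in electronic energy at ωB97M-V/def2-TZVP//B3LYP-D3(BJ)/ma-def2-SVP (with p functions on hydrogen) in a conductor-like polarizable continuum model of acetonitrile. Zero-point energy brings a 23.8 kcal/mol barrier above the separated molecules, in electronic energy with zero-point energy at ωB97M-V/def2-TZVP//B3LYP-D3(BJ)/ma-def2-SVP (with p functions on hydrogen) in a conductor-like polarizable continuum model of acetonitrile. Enthalpy comes to a 24.3 kcal/mol barrier above the separated molecules, in enthalpy at ωB97M-V/def2-TZVP//B3LYP-D3(BJ)/ma-def2-SVP (with p functions on hydrogen) in a conductor-like polarizable continuum model of acetonitrile. Free energy is the next kind, and the harmonic treatment gives a 33.5 kcal/mol barrier above the separated molecules, in free energy (harmonic, 1 atm) at ωB97M-V/def2-TZVP//B3LYP-D3(BJ)/ma-def2-SVP (with p functions on hydrogen) in a conductor-like polarizable continuum model of acetonitrile. With the low modes after Grimme, the figure is a 35.3 kcal/mol barrier above the separated molecules, in free energy (low modes after Grimme, 1 atm) at ωB97M-V/def2-TZVP//B3LYP-D3(BJ)/ma-def2-SVP (with p functions on hydrogen) in a conductor-like polarizable continuum model of acetonitrile.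

The standard state of a free energy for a dissolved species is the reference concentration, or the pressure of the matching ideal gas, at which each species is counted. Changing the standard state leads to a 31.6 kcal/mol barrier above the separated molecules, in free energy (harmonic, 1 M) at ωB97M-V/def2-TZVP//B3LYP-D3(BJ)/ma-def2-SVP (with p functions on hydrogen) in a conductor-like polarizable continuum model of acetonitrile, and beside it stands a 33.4 kcal/mol barrier above the separated molecules, in free energy (low modes after Grimme, 1 M) at ωB97M-V/def2-TZVP//B3LYP-D3(BJ)/ma-def2-SVP (with p functions on hydrogen) in a conductor-like polarizable continuum model of acetonitrile.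

Now the kind of energy stays electronic and the geometries stay as they are, while the level of theory varies: the barrier in electronic energy above the separated molecules in a conductor-like polarizable continuum model of acetonitrile, always with the saddle point and the minima on both sides as optimised at B3LYP-D3(BJ)/ma-def2-SVP (with p functions on hydrogen), comes to 16.9 kcal/mol at B3LYP-D3(BJ)/ma-def2-SVP (with p functions on hydrogen), 26.0 kcal/mol at M06-2X/def2-TZVP, 24.8 kcal/mol at ωB97X-D/def2-TZVP and 24.2 kcal/mol at ωB97M-V/def2-TZVP.

Where does the step lead? The step has a -25.0 kcal/mol reaction energy between the minima at the two ends of the path, in electronic energy at B3LYP-D3(BJ)/ma-def2-SVP (with p functions on hydrogen) in a conductor-like polarizable continuum model of acetonitrile. The path shows a -17.3 kcal/mol reaction energy between the minima at the two ends of the path, in electronic energy at ωB97M-V/def2-TZVP//B3LYP-D3(BJ)/ma-def2-SVP (with p functions on hydrogen) in a conductor-like polarizable continuum model of acetonitrile.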